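Groups at the reacting atoms, as drawn: each partner is the same small ketene, with a methylthio group on its terminal carbon. That terminal carbon holds the sulfur, one hydrogen and a double bond to the central carbon. The central carbon holds nothing beyond its two double bonds, one to that neighbour and one to oxygen. The whole reaction: `CS[CH:8]=[C:1]=O.CS[CH:9]=[C:4]=O>>CS[C@H:8]1[C:1](=O)[C@H:9](SC)[C:4]1=O`. As drawn, from left to right, this step is a [2+2] cycloaddition of two ketenes to a cyclobutane-1,3-dione.

In one ketene, C8 is the sulfur-bearing carbon and C1 the central carbon. In the other, C9 bears the sulfur and C4 is central. The two molecules are identical, and only the labels keep them apart. Sulfur sits directly on C8 and on C9, while the methyl of each group sits on sulfur, one atom away from the reacting carbon. Each oxygen stays on its central carbon on both sides of the arrow, and those carbon-oxygen double bonds are drawn unchanged.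

The new bonds cross between the molecules, each joining a sulfur-bearing carbon to the central carbon of the other ketene. Two bonds form, C8-C4 and C1-C9. Nothing joins C8 to C9 or C1 to C4. C8-C1 drops to a single bond, and C9-C4 drops to a single bond. No bond breaks, and every atom of both ketenes ends up in the one product.

New in that product is a four-membered carbon ring, in which carbonyl carbons C1 and C4 alternate with C8 and C9. C8 and C9 each now bear two ring carbons, their hydrogen and their methylthio group, and the drawing gives each a stereo mark.

Gas phase, electronic energies, barriers from the separated molecules; the geometries come from B3LYP-D3(BJ)/def2-SVP. This step's barrier is 21.1 kcal/mol at B3LYP/def2-SVP and 13.5 kcal/mol at B3LYP-D3(BJ)/def2-SVP: it moves by -7.6 kcal/mol. The class's own record, 99 steps computed alike: a median move of -6.1 kcal/mol, eight of ten from -8.0 kcal/mol to -4.8 kcal/mol: this step lies inside that span. What to allow for on a next step of this class computed alike: 1.9 kcal/mol around the barrier at B3LYP/def2-SVP with the class's median added, as in eight of ten or more of these steps. On this step itself 21.1 kcal/mol with the median added gives 15.0 kcal/mol, 1.5 kcal/mol from the 13.5 kcal/mol at B3LYP-D3(BJ)/def2-SVP: within that allowance.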